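Let us look at what sits around the reacting atoms in `CC(C)/[CH:9]=[S+:1]/[O-:6].COC[C:8](C)=[CH2:2]>>COC[C@:8]1(C)[O:6][S:1][C@@H:9](C(C)C)[CH2:2]1`. C9 carries an isopropyl group and one hydrogen, and it is double-bonded to S1, which holds O6. C8 carries a methyl group and a methoxymethyl group, while C2 is a bare methylene end. The ring on the right has five atoms: O6, S1, C9, C2 and C8. Two bonds form, C9-C2 and O6-C8. C9-S1 drops to a single bond, and C2-C8 drops to a single bond. The step drawn here, read from left to right, is a 1,3-dipolar cycloaddition of a sulfine (a thiocarbonyl oxide) to an alkene.

The forecaster reasoned that the weak and polarizable carbon-sulfur double bond would help the addition. It reasoned that an alkene with no conjugating acceptor would give only a fair orbital match. The forecaster expected the quaternary centre forming at C8 to raise the barrier somewhat. The forecaster reasoned that two pi bonds traded for two sigma bonds would release energy. The forecaster thought that the strong new carbon-oxygen bond would add to that gain. It expected the weak sulfur-oxygen single bond to temper the gain. It concluded that the step should be clearly downhill.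

We need a convention before we write anything on the board. What follows is electronic energy at ωB97M-V/def2-TZVP on geometries from B3LYP-D3(BJ)/def2-SVP in the gas phase wherever nothing else is named, with each barrier counted from the separated molecules. The calculation gives the addition a 17.5 kcal/mol barrier in electronic energy above the separated molecules at ωB97M-V/def2-TZVP//B3LYP-D3(BJ)/def2-SVP in the gas phase. On the climb, the blind forecast of 19.0 kcal/mol for the barrier in electronic energy above the separated molecules at ωB97M-V/def2-TZVP//B3LYP-D3(BJ)/def2-SVP in the gas phase came out 1.5 kcal/mol too high, which counts as a hit.

Let us keep the separated molecules as our zero and change the kind of energy. Next on the board comes a 19.1 kcal/mol barrier in electronic energy with zero-point energy above the separated molecules at ωB97M-V/def2-TZVP//B3LYP-D3(BJ)/def2-SVP in the gas phase. Beneath it we write an 18.4 kcal/mol barrier in enthalpy above the separated molecules at ωB97M-V/def2-TZVP//B3LYP-D3(BJ)/def2-SVP in the gas phase. The line after that is a 32.0 kcal/mol barrier in free energy (harmonic, 1 atm) above the separated molecules at ωB97M-V/def2-TZVP//B3LYP-D3(BJ)/def2-SVP in the gas phase.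

The treatment of low modes after Grimme gives each vibration an entropy between that of a harmonic oscillator and that of a free rotor, the softer the vibration the closer to the rotor, while zero-point energy and enthalpy stay harmonic. With that treatment we have a 33.0 kcal/mol barrier in free energy (low modes after Grimme, 1 atm) above the separated molecules at ωB97M-V/def2-TZVP//B3LYP-D3(BJ)/def2-SVP in the gas phase. The standard state is our final change, and here we have a 30.2 kcal/mol barrier in free energy (harmonic, 1 M) above the separated molecules at ωB97M-V/def2-TZVP//B3LYP-D3(BJ)/def2-SVP in the gas phase. Its partner on the same standard state is a 31.1 kcal/mol barrier in free energy (low modes after Grimme, 1 M) above the separated molecules at ωB97M-V/def2-TZVP//B3LYP-D3(BJ)/def2-SVP in the gas phase.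

Now we move the zero to the complex that the two partners form. Counted from there, the saddle point stands at a 23.4 kcal/mol barrier in electronic energy above the complex of the two partners at ωB97M-V/def2-TZVP//B3LYP-D3(BJ)/def2-SVP in the gas phase. The free-energy count from that complex gives a 26.0 kcal/mol barrier in free energy (harmonic, 1 M) above the complex of the two partners at ωB97M-V/def2-TZVP//B3LYP-D3(BJ)/def2-SVP in the gas phase.

Where does the step lead? The calculation finds a reaction energy of -39.5 kcal/mol in electronic energy between the separate, relaxed molecules of the two sides at ωB97M-V/def2-TZVP//B3LYP-D3(BJ)/def2-SVP in the gas phase. The blind forecast of -27.0 kcal/mol for the reaction energy in electronic energy between the separate, relaxed molecules of the two sides at ωB97M-V/def2-TZVP//B3LYP-D3(BJ)/def2-SVP in the gas phase came out 12.5 kcal/mol too high. We also note a reaction energy of -31.5 kcal/mol in electronic energy between the minima at the two ends of the path at ωB97M-V/def2-TZVP//B3LYP-D3(BJ)/def2-SVP in the gas phase. Our final entry is a reaction energy of -35.7 kcal/mol in electronic energy between the minima at the two ends of the path at B3LYP-D3(BJ)/def2-SVP in the gas phase.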